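`OC[CH2:4]/[CH:5]=[CH:3]\[CH:2]=[CH:11]/[CH:8]=[CH2:10]>>OC/[CH:4]=[CH:5]/[CH:3]=[CH:2]\[CH:11]=[CH:8]/[CH3:10]`

`Fc1ccc([CH2:4]/[CH:5]=[CH:3]\[CH:2]=[CH:11]/[CH:8]=[CH2:10])cc1>>Fc1ccc(/[CH:4]=[CH:5]/[CH:3]=[CH:2]\[CH:11]=[CH:8]/[CH3:10])cc1`

The two reactions drawn here belong to one class: read from left to right, each is a [1,7]-sigmatropic hydrogen shift.

Same in both: each molecule is an open chain of seven carbons, running from C4 through C5, C3, C2, C11 and C8 to the methylene end at C10. C4 is the one saturated carbon of the chain and carries H4; the other six carbons make up three conjugated double bonds, C5-C3, C2-C11 and C8-C10. The bond changes are identical for both reactions. H4 shifts from one end of the chain to the other: H4-C4 breaks and H4-C10 forms. C8-C10, C2-C11 and C5-C3 each drop to a single bond, while C4-C5, C3-C2 and C11-C8 each rise to a double bond. What differs is one group, and it sits right on C4, the carbon whose bond to H4 breaks. In the hydroxymethyl member it is a methylene carrying a hydroxyl, joined to C4 through that carbon. In the 4-fluorophenyl member it is a benzene ring joined to C4 through the ring carbon opposite the fluorine. Both products are again open-chain trienes, with a methyl group at C10 and the group still on C4, now a doubly bonded carbon.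

One set of geometries, from B3LYP-D3(BJ)/def2-SVP, serves both levels; the numbers compared are electronic energies in the gas phase; no lower barrier is named where the two lie within 1.0 kcal/mol; a barrier means, for both members, the height above the reactant at its lowest located minimum.

For the hydroxymethyl member the barrier at B3LYP/def2-SVP is 25.2 kcal/mol, for the 4-fluorophenyl member it is 20.8 kcal/mol; the gap is 4.4 kcal/mol, and the lower barrier is the 4-fluorophenyl member's.

The hydroxymethyl member's barrier stands at 23.3 kcal/mol and the 4-fluorophenyl member's at 18.2 kcal/mol at B3LYP-D3(BJ)/def2-SVP, a gap of 5.1 kcal/mol with the 4-fluorophenyl member as the lower.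

The change from B3LYP/def2-SVP to B3LYP-D3(BJ)/def2-SVP moves the hydroxymethyl member's barrier by -1.9 kcal/mol and the 4-fluorophenyl member's by -2.6 kcal/mol; the gap, the 4-fluorophenyl member's barrier less the hydroxymethyl member's, goes from -4.4 kcal/mol to -5.1 kcal/mol: a move of 0.7 kcal/mol.

Across 164 counted pairs of 66 reactions in this class, a gap moves by 0.3 kcal/mol in the median where a barrier moves by 2.3 kcal/mol (sizes alone), and by 0.5 kcal/mol or less in eight pairs of ten; where the gap is called at B3LYP/def2-SVP, in 94 pairs, the order holds at B3LYP-D3(BJ)/def2-SVP in 88, turns in 1 and is too close to call in 5; this pair is among those counted.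

If a further pair of this class is in question, the estimate of the gap at B3LYP-D3(BJ)/def2-SVP is the gap at B3LYP/def2-SVP, to within 0.5 kcal/mol in eight cases of ten; against a gap's 0.3 kcal/mol, a barrier's own median move is 2.3 kcal/mol: twice as much or more; how true either level is lies outside these numbers.

The gap of this pair moves by 0.7 kcal/mol, which lies beyond the 0.5 kcal/mol that covers eight cases of ten; and the order stands: the lower barrier is the 4-fluorophenyl member's at B3LYP/def2-SVP and at B3LYP-D3(BJ)/def2-SVP.

How often such an estimate holds was counted on some computed cases of the class; for further cases it may hold less often.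

B3LYP-D3(BJ)/def2-SVP puts the barriers too low: on the same geometries ωB97M-V/def2-TZVP gives 29.6 kcal/mol for the hydroxymethyl member and 25.2 kcal/mol for the 4-fluorophenyl member.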